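The two reactants, `CC(C)(C)[C:2]1=[C:5](C(=O)C(F)(F)F)[C:4](=[O:6])[C:8](=[O:1])[O:3]1` and `CC(C)(C)[C:2]1=[C:5](c2ccco2)[C:4](=[O:6])[C:8](=[O:1])[O:3]1`, are built on one five-membered ring. O3 links C2 to C8, C8 and C4 each carry a carbonyl oxygen, and a double bond joins C2 to C5. C2 bears the tert-butyl group. C5 bears the group that differs: trifluoroacetyl in one member, 2-furyl in the other. C5 itself neither gains nor loses a bond; it stands next to C2 and next to C4, the atom that loses C8-C4. In both members O3-C8 and C8-C4 break, and C8 departs with O1 as carbon monoxide. C8-O1 rises to a triple bond, C4-C5 rises to a double bond, C5-C2 drops to a single bond and O3-C2 rises to a double bond, leaving a ketene at C4 and a ketone at C2.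

From these structures the forecaster expected the 2-furyl group to stabilize the closed ring and to give little help once the ring opened. The forecaster reasoned that the trifluoroacetyl group would delocalize the negative charge spreading through the opening ring. The forecaster argued that the new ketene would be stabilized by two flanking carbonyl groups and would pull the transition state down. The forecaster expected the trifluoroacetyl member to have the lower barrier, and it also guessed a size for the gap between the members.

The level is ωB97M-V/def2-TZVP//B3LYP-D3(BJ)/def2-SVP in the gas phase and the energies are given in electronic energy, unless something else is named; a barrier is counted from the reactant at its lowest located minimum. On the order of the two members, the blind forecast that the trifluoroacetyl member would have the lower barrier holds: the barrier in electronic energy above the reactant at its lowest located minimum at ωB97M-V/def2-TZVP//B3LYP-D3(BJ)/def2-SVP in the gas phase for the 2-furyl member, 31.5 kcal/mol, is higher than that for the trifluoroacetyl member, 29.8 kcal/mol. The blind forecast of 3.0 kcal/mol for the gap by which the trifluoroacetyl member would lie below the other, both barriers taken in electronic energy above the reactant at its lowest located minimum at ωB97M-V/def2-TZVP//B3LYP-D3(BJ)/def2-SVP in the gas phase, came out 1.3 kcal/mol too large, which counts as a hit. Across the pair, the barrier in electronic energy above the reactant at its lowest located minimum at ωB97M-V/def2-TZVP//B3LYP-D3(BJ)/def2-SVP in the gas phase of the trifluoroacetyl member lies 1.7 kcal/mol below that of the 2-furyl member.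

The transition states come next. By bond order is meant the Wiberg bond order in the IAO basis, by charge the IAO charge, at B3LYP-D3(BJ)/def2-SVP. In the calculation, the transition state is late in both members. The two breaking bonds are the natural place to look. Within the trifluoroacetyl member, O3-C8 is further along than C8-C4 at the transition state of the trifluoroacetyl member. Set side by side, the two members are about the same in the share of its change in bond order that O3-C8 has made, the share of its change in bond order that C8-C4 has made and the charge on C4, all at the transition state.

The remaining charges concern the ring oxygen and the departing carbon. At the ring oxygen, the charge on O3 at the transition state of the 2-furyl member, -0.41 e, is more negative than that at the transition state of the trifluoroacetyl member, -0.38 e. The departing carbon appears as C8 with a charge of 0.25 e at the transition state of the 2-furyl member, beside C8 with a charge of 0.27 e at the transition state of the trifluoroacetyl member.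

At the end of the step, the calculation finds that the reaction energy in electronic energy between the separate, relaxed molecules of the two sides at ωB97M-V/def2-TZVP//B3LYP-D3(BJ)/def2-SVP in the gas phase for the trifluoroacetyl member, 11.1 kcal/mol, is lower than that for the 2-furyl member, 16.0 kcal/mol. Finally, computed on the same footing as the geometries, the barrier in electronic energy above the reactant at its lowest located minimum at B3LYP-D3(BJ)/def2-SVP in the gas phase for the trifluoroacetyl member, 31.3 kcal/mol, is lower than that for the 2-furyl member, 34.8 kcal/mol.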